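A: One starting structure, two paths: `C[N+:3]([B-:2](F)(F)[CH2:6][C:5](C(F)(F)F)=[CH2:4])=[CH2:1]`. Read it outward from the nitrogen. N3 carries a methyl group, a double bond to the methylene C1 and a single bond to B2. B2 holds two fluorine atoms and the methylene C6. C6 is joined to C5, which bears the trifluoromethyl group and a double bond to the terminal methylene C4.

B: And the bonds? Does each path make and break its own?

A: The bonds are the same on both, and the drawn reaction is the same: `C[N+:3]([B-:2](F)(F)[CH2:6][C:5](C(F)(F)F)=[CH2:4])=[CH2:1]>>C[N:3]([B:2](F)F)[CH2:1][CH2:4][C:5](C(F)(F)F)=[CH2:6]`. C4-C1 forms and C6-B2 breaks.

B: Follow the rest of the drawing for me.

A: C5-C6 rises to a double bond. C4-C5 drops to a single bond, and so does N3-C1. The formal charges on N3 and B2 are gone in the product, where B2 keeps its two fluorine atoms and stays on N3. C4, C5 and C6 make up the allyl unit, with the trifluoromethyl group staying on C5. That unit is bonded through C6 in the reactant and through C4 in the product.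

B: So the list of changes gives the two paths one description. What name does each go by, then?

A: The name comes from the shape of the transition state. C1, N3, B2, C6, C5 and C4 make a ring of six atoms there. On the allyl shift over the chair, they lie roughly as in the chair form of cyclohexane. On the allyl shift over the boat, they lie roughly as in the boat form.

B: Two questions, then. How high is each barrier from the shared reactant? And what sets the two transition states apart?

A: Start with the ends of the paths. For the energies, energies are given in electronic energy at ωB97M-V/def2-TZVP//B3LYP-D3(BJ)/def2-SVP in the gas phase and a barrier is counted from the reactant at its lowest located minimum, unless something else is named. Both paths arrive at `C=C(CCN(C)B(F)F)C(F)(F)F`, and in the calculation the reaction energy in electronic energy between the reactant and the product, each at its lowest located minimum at ωB97M-V/def2-TZVP//B3LYP-D3(BJ)/def2-SVP in the gas phase on the allyl shift over the chair path, -22.1 kcal/mol, and that on the allyl shift over the boat path, -21.9 kcal/mol, are about the same.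

B: Now the barriers.

A: The calculation finds that going from the allyl shift over the chair path to the allyl shift over the boat path raises the barrier in electronic energy above the reactant at its lowest located minimum at ωB97M-V/def2-TZVP//B3LYP-D3(BJ)/def2-SVP in the gas phase by 7.5 kcal/mol, from 13.6 kcal/mol to 21.1 kcal/mol. On these computed paths, the allyl shift over the chair path is favoured over the allyl shift over the boat path, of the paths computed.

B: What do the energies at the level of the geometries give?

A: Computed there, the barrier in electronic energy above the reactant at its lowest located minimum at B3LYP-D3(BJ)/def2-SVP in the gas phase on the allyl shift over the boat path, 16.3 kcal/mol, is higher than that on the allyl shift over the chair path, 9.4 kcal/mol.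

B: Turn to the transition states themselves. What do the bonds and atoms look like at the two saddle points?

A: One convention comes in here: the charges are IAO charges and the bond orders are of Wiberg's kind, in the IAO basis, at B3LYP-D3(BJ)/def2-SVP. Setting the saddle points side by side, the two paths are about the same in the share of its change in bond order that C4-C1 has made, the charge on C4, the charge on C6, the charge on B2 and the charge on C1, all at the transition state.

B: That leaves the bond to boron. What does C6-B2 show on the two paths?

A: In the computed structures, the share of its change in bond order that C6-B2 has made at the transition state of the allyl shift over the chair path, 33%, is smaller than that at the transition state of the allyl shift over the boat path, 43%.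

B: Take the boat on its own. How do the breaking bond and the forming bond stand against each other at its saddle point?

A: For that structure, C6-B2 and C4-C1 are about equally far along at the transition state of the allyl shift over the boat path.

B: Does the barrier go along with the share of its change that C6-B2 has made?

A: In this pair the lower barrier in electronic energy above the reactant at its lowest located minimum at ωB97M-V/def2-TZVP//B3LYP-D3(BJ)/def2-SVP in the gas phase goes with the smaller share of its change in bond order that C6-B2 has made at the transition state.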